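`O=C([C+]([CH:8]=[CH2:6])[CH:9]=[CH2:5])C(F)(F)F`

I start with what stays put. Both reactions begin from a cation whose formally positive carbon carries two vinyl arms. In both, the two methylene ends, C5 and C6, join to each other. C6-C5 forms and closes a five-membered ring, made of C5, C6, C8, C9 and the carbon between C8 and C9. C6-C8 drops to a single bond. C9-C5 drops to a single bond too.

Now the one change. The third substituent on the positive carbon is a trifluoroacetyl group in `[CH2:6]=[CH:8][C+]([CH:9]=[CH2:5])C(=O)C(F)(F)F` and a 3-furyl group in `[CH2:6]=[CH:8][C+]([CH:9]=[CH2:5])c1ccoc1`. The group stands on neither C5 nor C6. It sits on the carbon next to C8 and C9, two atoms whose bonds change order.

That leaves questions. What does this swap do to the barrier? How far has the new bond come at each transition state? What charge do the joining carbons carry there?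

Energies need a convention: unless something else is named, an energy here is an electronic energy at ωB97M-V/def2-TZVP on geometries from B3LYP-D3(BJ)/def2-SVP in the gas phase, and a barrier is counted from the reactant at its lowest located minimum. By the calculation, going from the 3-furyl member to the trifluoroacetyl member lowers the barrier in electronic energy above the reactant at its lowest located minimum at ωB97M-V/def2-TZVP//B3LYP-D3(BJ)/def2-SVP in the gas phase by 10.0 kcal/mol, from 14.3 kcal/mol to 4.3 kcal/mol.

I turn to the two transition states. Bond orders are Wiberg bond orders in the IAO basis and charges are IAO charges, at B3LYP-D3(BJ)/def2-SVP. The group is the one thing that differs, and C6-C5 is the one bond that forms. I ask about it now. How far has it come? The share of its change in bond order that C6-C5 has made at the transition state of the trifluoroacetyl member, 24%, is smaller than that at the transition state of the 3-furyl member, 41%.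

Where does each saddle point stand on the path? The transition state of the trifluoroacetyl member is early, and the transition state of the 3-furyl member is central.

Next, the end of the step. Both products are five-membered rings with the formal positive charge on C8, and the group stands on the ring carbon double-bonded to C9. In the calculation, the reaction energy in electronic energy between the separate, relaxed molecules of the two sides at ωB97M-V/def2-TZVP//B3LYP-D3(BJ)/def2-SVP in the gas phase for the trifluoroacetyl member, -28.0 kcal/mol, is lower than that for the 3-furyl member, -10.6 kcal/mol.

Then the charges on the two joining carbons. I take C6. The charge on C6 at the transition state of the 3-furyl member, -0.18 e, is more negative than that at the transition state of the trifluoroacetyl member, -0.14 e. C5 is next. The charge on C5 at the transition state of the 3-furyl member, -0.18 e, is more negative than that at the transition state of the trifluoroacetyl member, -0.14 e. Does the charge on C5 go along with the barrier in this pair? In this pair the lower barrier in electronic energy above the reactant at its lowest located minimum at ωB97M-V/def2-TZVP//B3LYP-D3(BJ)/def2-SVP in the gas phase goes with the less negative charge on C5 at the transition state.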